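Exam question: trace the reaction `[CH:5]#[N+:1][O-:9].O=C1C=C(Cl)C(=O)[CH:8]=[CH:6]1>>O=C1C=C(Cl)C(=O)[C@@H:8]2[O:9][N:1]=[CH:5][C@H:6]12` along its path from the reactant end to the product end.

The path starts at the reactant end with two separate molecules. One is `[CH:5]#[N+:1][O-:9]`, a chain of three heavy atoms: C5 carries one hydrogen and is joined by a triple bond to N1, and N1 is joined by a single bond to O9. In the drawing, N1 carries the plus sign and O9 the minus sign. The other is `O=C1C=C(Cl)C(=O)[CH:8]=[CH:6]1`, a six-membered ring with two carbonyl groups and one chlorine. In this ring, C6 and C8 each carry one hydrogen and are joined by a double bond, and each of them is also bonded to a carbonyl carbon. The chlorine stands on a carbon of the other double bond of the ring.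

The product is `O=C1C=C(Cl)C(=O)[C@@H:8]2[O:9][N:1]=[CH:5][C@H:6]12`. Comparing the two sides of the arrow, two bonds form: C5-C6 and O9-C8. C6-C8 drops to a single bond. C5-N1 is drawn triple on the left and double on the right, and N1-O9 is drawn single on both sides. The two ends of the chain, C5 and O9, attach to the neighbouring atoms C6 and C8, so a new five-membered ring of C5, N1, O9, C8 and C6 closes. The chlorine and both carbonyl groups stay where they are, and C5, C6 and C8 each keep their one hydrogen.

The step drawn here, read from left to right, is a 1,3-dipolar cycloaddition of a nitrile oxide to an alkene.

Unless the sentence names something else, read every energy as electronic energy at B3LYP-D3(BJ)/def2-SVP in the gas phase and every barrier as measured from the complex of the two partners. In the same way, bond orders are Wiberg bond orders in the IAO basis.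

Take the pairs C5 with C6 and O9 with C8. The point at 25% of the stretch of the path in which the bonds change has an electronic energy at B3LYP-D3(BJ)/def2-SVP in the gas phase of 12.2 kcal/mol above the complex of the two partners, with 2.26 Å for C5-C6 (bond order 0.21), 2.42 Å for O9-C8 (0.14).

Where does the transition state lie? The transition state comes at 34% of the stretch of the path in which the bonds change.

How high is the barrier there? The calculation gives a barrier of 13.3 kcal/mol in electronic energy above the complex of the two partners at B3LYP-D3(BJ)/def2-SVP in the gas phase. Next to it stands a barrier of 16.3 kcal/mol in electronic energy above the complex of the two partners at ωB97M-V/def2-TZVP//B3LYP-D3(BJ)/def2-SVP in the gas phase.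

How far have the bond changes come at this saddle point? Judged by how far the bond changes have come at the transition state, 29% on average (under 40% early, over 60% late), the transition state is early; the per cent of the stretch says where it lies on the way, which is another measure. The path has a single stage.

Turn again to C5-C6 and O9-C8, the two new bonds of the five-membered ring. The point at 97% of the stretch of the path in which the bonds change has an electronic energy at B3LYP-D3(BJ)/def2-SVP in the gas phase of 21.1 kcal/mol below the complex of the two partners, with 1.53 Å for C5-C6 (bond order 0.95), 1.64 Å for O9-C8 (0.81).

The path goes on beyond the point at 97% of that stretch: the energy there is still 5.4 kcal/mol above the minimum at the product end of the path. The step has a reaction energy that comes to -26.5 kcal/mol in electronic energy between the minima at the two ends of the path at B3LYP-D3(BJ)/def2-SVP in the gas phase. On the same geometries the more reliable ωB97M-V/def2-TZVP gives this step a reaction energy of -35.4 kcal/mol.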